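`Fc1cccc([C:6]2=[CH:7][CH:1]=[CH:9][C@H:8]2[SiH3:3])c1`

Which bonds have to be made and broken between Si3, C8 and C9 in this reaction: `Fc1cccc([C:6]2=[CH:7][CH:1]=[CH:9][C@H:8]2[SiH3:3])c1>>Fc1cccc([C:6]2=[CH:8][C@H:9]([SiH3:3])[CH:1]=[CH:7]2)c1`? Si3-C9 has to form and Si3-C8 has to break. The step drawn here, read from left to right, is a [1,5]-sigmatropic shift of a silyl group around a cyclopentadiene ring.

Now walk round the ring with me. What does the reactant, `Fc1cccc([C:6]2=[CH:7][CH:1]=[CH:9][C@H:8]2[SiH3:3])c1`, look like? It is a cyclopentadiene, a five-membered carbon ring. You can read its atoms in the order C6, C7, C1, C9, C8, with C8 closing back onto C6. C6 and C7 are joined by a double bond, and so are C1 and C9. C8 is the one saturated ring carbon: it carries the silyl group, with Si3 as its silicon, and one hydrogen.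

Which groups stand at the reacting atoms? The carbon that silicon leaves, C8, is bonded to C6, and C6 carries the aryl group, a phenyl ring with a fluorine meta to the link to C6. So the aryl group sits next to C8. The carbon that silicon reaches, C9, carries one hydrogen, and its ring neighbours are C8 and C1. C1 and C7 carry one hydrogen each, and Si3 carries three.

Now look at the product, `Fc1cccc([C:6]2=[CH:8][C@H:9]([SiH3:3])[CH:1]=[CH:7]2)c1`. What happens to the ring bonds? C8-C6 rises to a double bond, and C1-C7 rises to a double bond. C9-C1 drops to a single bond, and C7-C6 drops to a single bond. Count them: one bond to silicon forms, one bond to silicon breaks, and four ring bonds change their order. C9 is now the saturated ring carbon, with the silyl group and its one hydrogen. C8 keeps its hydrogen and is joined to C6 by a double bond. Where is the aryl group at the end? It is still on C6, and C8 now lies between C6 and the silyl-bearing C9.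

How far a bond has come means the share that it has made of its change in Wiberg bond order between the path's two ends; energies are electronic, at B3LYP-D3(BJ)/def2-SVP, in the gas phase, counted from the minimum at the reactant end of the path. 14.6 kcal/mol up to the saddle point, +1.7 kcal/mol from end to end of the path. At the saddle point Si3-C9 measures 2.14 Å (bond order 0.45) and Si3-C8 measures 2.16 Å (bond order 0.42). 52%: so far, on the mean, the two forming and breaking bonds have come at the saddle point; over 152 steps of the class, computed alike, the median is 51%, and the middle eight tenths run from 49% to 54%: this step lies inside that span. Of these steps the half with a reaction energy of +1.4 kcal/mol or under has its saddle points at a median of 50%, the other half at 52%: in this class the bonds have come less far at the saddle points of the steps with the lower reaction energies; this step is of the half with the higher reaction energies. Beside two other classes computed alike, from the most downhill on, each with its median reaction energy and the median of how far the bonds have come at its saddle points: 120 steps of the kind an epoxidation of an alkene by a peracid (the Prilezhaev reaction): -52.6 kcal/mol, 28%; 209 steps of the kind a four-electron ring opening of a 2H-oxete: -27.6 kcal/mol, 48%; this step's own class, 152 steps: +1.4 kcal/mol, 51%. A next step of this step's class has 3 points to allow for around the class's median: eight of ten or more of its steps keep within that; less far the lower that next step's reaction energy.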